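I begin with what is drawn. `C[C:8](C)=[S+:7][O-:1]` has two methyl groups on C8. C8 is double-bonded to S7, and S7 carries O1, with a formal plus on sulfur and a formal minus on oxygen. The ends of this unit are C8 and O1. C8 has its two methyl groups; O1 has no other substituent. The partner is `[CH:9]#[C:4]CC(C)(C)C`. Its triple bond joins C4 and C9. C9 carries one hydrogen. C4 carries a neopentyl group, a methylene attached to a tert-butyl group.

What must happen? Two new bonds must form, one at each end of the sulfur unit. I see two ways to pair the ends. In the first way, C8 joins C9 and O1 joins C4: `C[C:8](C)=[S+:7][O-:1].CC(C)(C)C[C:4]#[CH:9]>>CC(C)(C)C[C:4]1=[CH:9][C:8](C)(C)[S:7][O:1]1`. O1 ends up on the substituted alkyne carbon. I call this the substituted carbon at oxygen path. In the second way, C8 joins C4 and O1 joins C9: `C[C:8](C)=[S+:7][O-:1].CC(C)(C)C[C:4]#[CH:9]>>CC(C)(C)C[C:4]1=[CH:9][O:1][S:7][C:8]1(C)C`. C8 ends up on the substituted alkyne carbon. This is the substituted carbon at carbon path. Each drawn product has a ring of five atoms. In both, S7 sits between C8 and O1, joined to each by a single bond. The triple bond has become a double bond.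

What should I make of the pairing before any numbers? The forecaster reasoned that joining C8 to C4 would put the carbon with two methyl groups beside the carbon with the neopentyl group. It expected that path to pay for the closeness. The forecaster reasoned that the other pairing would avoid this by setting C8 against C9 and the small oxygen against C4. The forecaster argued that C8 should be the end of the sulfur unit with the larger orbital coefficient. It reasoned that C9 should carry the larger coefficient in the accepting orbital. The forecaster reasoned that both lines of thought would point to the C8-C9 pairing. The forecaster expected that the substituted carbon at oxygen path would have the lower barrier. It guessed a figure for the gap as well.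

The level is ωB97M-V/def2-TZVP//B3LYP-D3(BJ)/def2-SVP in the gas phase and the energies are given in electronic energy, unless something else is named; a barrier is counted from the separated molecules. The blind forecast that the substituted carbon at oxygen path would have the lower barrier holds: the barrier in electronic energy above the separated molecules at ωB97M-V/def2-TZVP//B3LYP-D3(BJ)/def2-SVP in the gas phase on the substituted carbon at oxygen path, 23.2 kcal/mol, is lower than that on the substituted carbon at carbon path, 25.8 kcal/mol. On the size of the gap, the blind forecast of 3.0 kcal/mol for the gap by which the substituted carbon at oxygen path would lie below the other, both barriers taken in electronic energy above the separated molecules at ωB97M-V/def2-TZVP//B3LYP-D3(BJ)/def2-SVP in the gas phase, came out 0.4 kcal/mol too large, which counts as a hit.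

Now the saddle points. On each path the reacting atoms form a ring of five atoms. The bond orders are of Wiberg's kind, in the IAO basis, at B3LYP-D3(BJ)/def2-SVP. Take the substituted carbon at oxygen path. Its optimised transition state has 2.14 Å for C8-C9 and 2.27 Å for O1-C4 at the transition state of the substituted carbon at oxygen path. C8-C9 has covered 38% of the way to its product bond order, and O1-C4 has covered 24% of the way to its product bond order.

I turn to the other path. Its saddle point has 2.31 Å for C8-C4 and 2.05 Å for O1-C9 at the transition state of the substituted carbon at carbon path. C8-C4 has covered 32% of the way to its product bond order, and O1-C9 has covered 31% of the way to its product bond order. C8-C4 and O1-C9 are about equally far along at the transition state of the substituted carbon at carbon path. Where do these saddle points lie along the paths? The transition state is early in both paths.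

Now I commit. The substituted carbon at oxygen path is favoured over the substituted carbon at carbon path, of the paths computed. In numbers, the barrier in electronic energy above the separated molecules at ωB97M-V/def2-TZVP//B3LYP-D3(BJ)/def2-SVP in the gas phase of the substituted carbon at oxygen path lies 2.6 kcal/mol below that of the substituted carbon at carbon path.

How do the two products compare? The reaction energy in electronic energy between the separate, relaxed molecules of the two sides at ωB97M-V/def2-TZVP//B3LYP-D3(BJ)/def2-SVP in the gas phase on the substituted carbon at carbon path, -43.4 kcal/mol, is higher than that on the substituted carbon at oxygen path, -48.5 kcal/mol.

One more question: how do the barriers stand at the geometry's own level? The barrier in electronic energy above the separated molecules at B3LYP-D3(BJ)/def2-SVP in the gas phase on the substituted carbon at oxygen path, 13.7 kcal/mol, is lower than that on the substituted carbon at carbon path, 15.9 kcal/mol.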